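The ring of atoms in which the bonds change in `C1CC1[C:1]([CH:3]=[CH2:4])=[CH2:7].N#C[C:2](C#N)=[CH2:8]>>N#C[C:2]1(C#N)[CH2:4][CH:3]=[C:1](C2CC2)[CH2:7][CH2:8]1` has six members at the saddle point: C1, C3, C4, C2, C8 and C7. As drawn, from left to right, this step is a Diels-Alder reaction. Read from the drawing, C4-C2 and C7-C8 are the two new bonds. C3-C1 rises to a double bond, while C4-C3 drops to a single bond. C1-C7 and C2-C8 each drops to a single bond as well. C1 carries the cyclopropyl group, C2 carries the two cyano groups, and both atoms keep these groups in the product.

The saddle point and the minima on both sides were optimised at B3LYP-D3(BJ)/def2-SVP, in the gas phase; each other level is a single point on those structures. How high is this saddle point above the starting molecules? How far does that number differ from one level to the next? What does the reaction energy come to at each level? And what becomes of the barrier when the count starts from the complex of the two partners? Unless something else is named, barriers are counted from the separated molecules and given in electronic energy, in the gas phase, at B3LYP-D3(BJ)/def2-SVP.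

Two other levels are at hand, taken here one functional after another. With the basis set kept, from B3LYP-D3(BJ)/def2-SVP to ωB97X-D/def2-SVP//B3LYP-D3(BJ)/def2-SVP the barrier, counted from the separated molecules, rises by 3.9 kcal/mol; both barriers are in electronic energy in the gas phase. With the basis set exchanged as well, from B3LYP-D3(BJ)/def2-SVP to ωB97M-V/def2-TZVP//B3LYP-D3(BJ)/def2-SVP the barrier, counted from the separated molecules, rises by 7.7 kcal/mol; both barriers are in electronic energy in the gas phase.

Now the barriers themselves, in the same order of levels. The geometry's own level assigns the step a barrier of 1.9 kcal/mol at B3LYP-D3(BJ)/def2-SVP in the gas phase, in electronic energy, above the separated molecules. The single point with the basis set kept returns a barrier of 5.8 kcal/mol at ωB97X-D/def2-SVP//B3LYP-D3(BJ)/def2-SVP in the gas phase, in electronic energy, above the separated molecules. For the remaining level the calculation has a barrier of 9.6 kcal/mol at ωB97M-V/def2-TZVP//B3LYP-D3(BJ)/def2-SVP in the gas phase, in electronic energy, above the separated molecules.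

The two sides of the step can be set against each other in the same way. The geometry's own level assigns the step a -46.6 kcal/mol reaction energy at B3LYP-D3(BJ)/def2-SVP in the gas phase, in electronic energy, between the separate, relaxed molecules of the two sides. The single point with the basis set kept returns a -54.8 kcal/mol reaction energy at ωB97X-D/def2-SVP//B3LYP-D3(BJ)/def2-SVP in the gas phase, in electronic energy, between the separate, relaxed molecules of the two sides. For the remaining level the calculation has a -49.4 kcal/mol reaction energy at ωB97M-V/def2-TZVP//B3LYP-D3(BJ)/def2-SVP in the gas phase, in electronic energy, between the separate, relaxed molecules of the two sides.

A second starting point remains, the complex of the two partners. The saddle point stands at a barrier of 7.8 kcal/mol at B3LYP-D3(BJ)/def2-SVP in the gas phase, in electronic energy, above the complex of the two partners. Counted from the complex of the two partners the barrier in electronic energy at B3LYP-D3(BJ)/def2-SVP in the gas phase is 5.9 kcal/mol higher than counted from the separated molecules. Keep basis-set superposition in mind: with a double-zeta basis, partners that sit close use each other's basis functions, so the complex and the saddle point both come out a few kcal/mol too low relative to the separated molecules.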